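The question is how high the barrier of the step `C(C)CC(N1[C@@H](C[C@H](C1)[N:3]([CH2:1])C)C(=O)Oc1c(cccc1)C(O)=O)=O.[CH2:4]=[CH:9]C#N>>C([CH:9][CH2:4][CH2:1][N:3](C)[C@@H]1C[C@@H](C(=O)Oc2c(cccc2)C(O)=O)N(C(CCC)=O)C1)#N` is and how long C1-C4 is at the transition state.

The forecaster could see the structures and the bonds that change, and it could see no number from the calculation. The drawing shows an addition of a carbon radical to an alkene that carries an acceptor group. In the substrate, C1 is a methylene carbon with an unpaired electron, bonded to N3, which also carries a methyl group and a ring carbon. In the acrylonitrile, C4 is the terminal carbon of the double bond and C9 bears the cyano group. C1-C4 forms, C4-C9 falls to a single bond, and C9 carries the unpaired electron in the product.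

The forecaster reasoned that the lone pair on N3 would push up the singly occupied orbital on C1 and make this radical strongly nucleophilic. It reasoned that the cyano group would lower the acceptor orbital of the alkene. The forecaster expected a clearly exothermic step because a pi bond would be traded for a sigma bond and the new radical would be stabilised. It concluded that the transition state should be early, with C1-C4 long and both partners only slightly pyramidalised. The forecaster judged that the donor effect would stretch that distance, while the stabilisation lost on reaction would pull it back. It pictured the acrylonitrile lying against the aromatic ring, the ester group or the carboxylic acid. It reasoned that the stabilisation from this contact would be partly lost at the reactive geometry, and that this loss would raise the apparent barrier somewhat.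

The answer comes from the calculation. The geometries and energies were taken from OrbMol v2 (a neural network potential). Values are gas-phase electronic energy, measured from the partners' complex. The calculation gives a 3.9 kcal/mol barrier. The blind forecast of 6.0 kcal/mol for the barrier proved 2.1 kcal/mol too high. The step as a whole has a -21.0 kcal/mol reaction energy between the path's two minima. Only one starting conformer and arrangement of the partners was followed.

Next come the bonds. In the optimised structures the alkene bond appears as C4-C9 at 1.33 Å at the reactant end, C4-C9 at 1.36 Å in the transition state and C4-C9 at 1.49 Å at the path's end. The bond between the radical carbon and its nitrogen appears as N3-C1 at 1.38 Å at the reactant end of the path, N3-C1 at 1.37 Å at the transition state and N3-C1 at 1.45 Å at the product end of the path. The new bond comes to C1-C4 at 1.56 Å at the path's end. The same bond shows C1-C4 of length 2.39 Å at the transition state. The guess of 2.35 Å for C1-C4 was 0.04 Å too short. The potential imitates ωB97M-V/def2-TZVPD.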